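`c1ccc(Oc2cn[c:4]([N:8]=[N+:1]=[N-:5])[n:6]c2)cc1`

Notes to self on this one. C4 carries the azide chain through N8, and both ring neighbours of C4 are nitrogens: N6, which is labelled, and a second ring nitrogen with no label, where no bond changes. Across the ring from C4, a phenoxy group sits on its own ring carbon, its oxygen linking the pyrimidine to a phenyl ring. The step as drawn: `c1ccc(Oc2cn[c:4]([N:8]=[N+:1]=[N-:5])[n:6]c2)cc1>>c1ccc(Oc2cn[c:4]3[n:8][n:1][n:5][n:6]3c2)cc1`. The step drawn here, read from left to right, is an azide-tetrazole ring closure.

So the reactant is a pyrimidine with two substituents, the azide and the phenoxy group. The azide is a chain of three nitrogens. N8 is bonded to C4, N1 stands in the middle with the formal plus charge, and N5 stands at the end with the formal minus charge, bonded to N1 alone. N6 has two ring bonds and carries no substituent. C4 has three neighbours, all of them nitrogens, and bears no hydrogen.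

The bond to write down is N6-N5: it forms, and it joins the end of the chain to the ring nitrogen next to C4. No bond breaks as drawn. C4-N8 gains double-bond character. The product is a fused bicycle: a new five-membered tetrazole ring made of C4, N8, N1, N5 and N6, sharing C4 and N6 with the six-membered ring. N6 now bears three ring bonds, N5 has two neighbours, and the formal charges of the azide are gone.

The geometries come from B3LYP-D3(BJ)/def2-SVP; the barriers, electronic energies in the gas phase, count from the reactant at its lowest located minimum. This step's barrier reads 25.4 kcal/mol at B3LYP-D3(BJ)/def2-SVP and 24.3 kcal/mol at ωB97M-V/def2-TZVP, a move by -1.1 kcal/mol. In its class, 355 steps computed alike, the same change comes to -0.4 kcal/mol in the median and to between -1.0 kcal/mol and +0.8 kcal/mol in eight of ten: this step lies under the lower end of that span. A small median move, -0.4 kcal/mol: on a next step of this class computed alike allow for 1.2 kcal/mol around the barrier at B3LYP-D3(BJ)/def2-SVP with the median added: so near the sum came to the barrier at ωB97M-V/def2-TZVP in eight of ten or more of these steps. Held against this step: the sum, 25.0 kcal/mol, lies 0.7 kcal/mol from the barrier at ωB97M-V/def2-TZVP, 24.3 kcal/mol: inside the allowance.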